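`O=C[C:7]#[N+:3][S-:2].CO[C:5]1=[CH:9]CCCC1=O`

Notes on this step. Bonds to make: C7-C5 and S2-C9. On top of those, C5-C9 drops to a single bond, and C7-N3, triple in the drawing on the left, is a double bond in the drawing on the right. The reaction as drawn: `O=C[C:7]#[N+:3][S-:2].CO[C:5]1=[CH:9]CCCC1=O>>CO[C@@:5]12C(=O)CCC[C@@H:9]1[S:2][N:3]=[C:7]2C=O`.

As drawn, from left to right, this step is a 1,3-dipolar cycloaddition of a nitrile sulfide to an alkene.

Reading the left side. In the first partner, S2 carries the formal negative charge and N3 the formal positive one, and C7 is bonded to N3 and to the aldehyde carbon. In the second partner, C5 and C9 are the two ends of the ring double bond. C5 carries the methoxy group and is also bonded to the ketone carbon; C9 carries one hydrogen.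

Now the right side. The drawn product has a five-membered ring attached to a six-membered ring. The new ring holds S2, N3, C7, C5 and C9, and the two rings share C5-C9. The methoxy group stays on C5, the aldehyde group stays on C7, and both C5 and C9 are stereocentres in the drawing.

Conventions for everything below: unless something else is named, an energy here is an electronic energy at B3LYP-D3(BJ)/def2-SVP in the gas phase, and a barrier is counted from the complex of the two partners. And the charges are IAO charges and the bond orders are of Wiberg's kind, in the IAO basis.

What are the lengths of C7-C5 and S2-C9 at a point on the path, and what is the energy there? At 26% of the stretch of the path in which the bonds change the electronic energy at B3LYP-D3(BJ)/def2-SVP in the gas phase is 11.9 kcal/mol above the complex of the two partners, with C7-C5 at 2.52 Å (bond order 0.11), S2-C9 at 2.71 Å (0.17).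

Where does the transition state lie? The transition state comes at 42% of the stretch of the path in which the bonds change. Judged by how far the bond changes have come, the transition state is early.

How high is it? Its height comes out as a 13.8 kcal/mol barrier in electronic energy above the complex of the two partners at B3LYP-D3(BJ)/def2-SVP in the gas phase, and beside it stands a 16.5 kcal/mol barrier in electronic energy above the complex of the two partners at ωB97M-V/def2-TZVP//B3LYP-D3(BJ)/def2-SVP in the gas phase. The path has a single stage.

What do C7-C5 and S2-C9 look like at a point beyond the transition state? At 75% of the stretch of the path in which the bonds change the electronic energy at B3LYP-D3(BJ)/def2-SVP in the gas phase is 1.4 kcal/mol above the complex of the two partners, with C7-C5 at 1.91 Å (bond order 0.67), S2-C9 at 2.23 Å (0.74). At 75% of that stretch the path is not yet at its end: the energy there lies 26.1 kcal/mol above the minimum at the product end of the path. For the whole step the calculation gives a reaction energy of -24.7 kcal/mol in electronic energy between the minima at the two ends of the path at B3LYP-D3(BJ)/def2-SVP in the gas phase. B3LYP-D3(BJ)/def2-SVP puts this step's reaction energy too high: on the same geometries ωB97M-V/def2-TZVP gives -37.2 kcal/mol.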